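The bonds to be made and broken carry their atom labels in `C[CH:8]([C:3](=O)O)[CH:2](N)[CH3:6]>>C/[CH:8]=[CH:2]/N.O=[C:3](O)[CH3:6]`: C6-C3 is made, C8-C3 and C2-C6 are broken. The steps of its class are taken from two public data sets and computed anew: those in which the same pattern of bonds between the same elements forms, breaks and changes in order.

The reactant is a carboxylic acid with a main chain of four carbons. C3 is the carboxyl carbon: it bears the carbonyl oxygen and the hydroxyl group, and it is bonded to C8. C8 is a methine carbon, and besides C3 it bears one hydrogen, an unlabelled methyl group and C2. C2 is a methine carbon too, and besides C8 it bears one hydrogen, the amino group and C6. C6 is the carbon of a methyl group, bonded to C2 as its one heavy neighbour. The labelled carbons run as an open chain, C3, C8, C2, C6, with C3 and C6 at its two ends and unbonded in the reactant.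

The new bond C6-C3 joins these two ends. C8-C3 breaks, which parts the carboxyl group from C8, and C2-C6 breaks, which parts the methyl carbon from C2. At the saddle point the reacting atoms form a ring of four atoms. Every hydrogen stays on the atom that bears it in the reactant, and the amino and carboxyl groups keep their oxygen and nitrogen atoms as drawn.

Two molecules result. One is acetic acid, in which C3 bears the methyl carbon C6. The other is an enamine: C8-C2 rises to a double bond, C8 bears its methyl group and one hydrogen, C2 bears the amino group and one hydrogen, and the methyl and amino groups are drawn trans across that double bond.

Geometries from B3LYP-D3(BJ)/def2-SVP; on them electronic energies in the gas phase, barriers from the minimum at the reactant end of the path. At B3LYP/def2-SVP this step's barrier is 81.2 kcal/mol, at B3LYP-D3(BJ)/def2-SVP 80.8 kcal/mol: a move by -0.4 kcal/mol. Among the 413 steps of its class computed alike the median move is -0.5 kcal/mol; between -1.3 kcal/mol and +0.1 kcal/mol lie eight of ten: this step lies inside that span. Between B3LYP/def2-SVP and B3LYP-D3(BJ)/def2-SVP the class's median move is small, -0.5 kcal/mol: on a next step of this class computed alike it is the allowance that counts: 0.8 kcal/mol around the barrier at B3LYP/def2-SVP with the median added, as in eight of ten or more of these steps. For this step too the sum came within the allowance: 80.7 kcal/mol, 0.1 kcal/mol from its barrier at B3LYP-D3(BJ)/def2-SVP; without the median added the miss is 0.4 kcal/mol; this step is one of the 413 steps counted.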